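On seeing `CN(c1c2c(cccn2)ccc1)S(=O)(=O)c1cc2c([n:8]c1)ccs2.c1(ccc(cc1)F)[CH2:5][Br:3]>>c1cc(N(C)S(=O)(=O)c2cc3c(ccs3)[n+:8](c2)[CH2:5]c2ccc(cc2)F)c2ncccc2c1.[Br-:3]`, the forecaster thought of the lone pair on N8 reaching C5 from the back and pushing out bromide in one go. As drawn, the step is a halide displacement at carbon by the ring nitrogen of a pyridine-type heteroarene. In the drawing, the substrate carries N8 in its ring, and the fluorobenzyl bromide carries C5 and Br3. Two bonds change: N8-C5 forms and C5-Br3 breaks.

The forecaster reasoned that two neutral molecules giving a cation and an anion would separate charge strongly. It reasoned that the new bond and the attraction between the separating charges should pay for the breaking carbon-bromine bond only at a late transition state. The carbon-bromine bond should be strongly stretched there, and the new N8-C5 bond should be clearly longer than in the product. The forecaster expected the benzylic position to make both lengths slightly long.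

The forecaster then turned to the height of the barrier. It argued that the benzylic carbon should help, because the ring beside it could steady a somewhat cationic centre. The sulfonamide group should pull electron density away from N8, and the fused thiophene should give back only some of it. N8 should then be a weaker nucleophile than plain pyridine. The forecaster reasoned that the large quinoline and sulfonyl portions could still stabilise the charge-separated transition state through polarisation and dispersion contacts. It also reasoned that joining two molecules into one should add a further cost in free energy on top of the electronic barrier.

The zero is the separated molecules, with gas-phase free energy (Grimme's treatment of low modes, at 298 K and 1 atm), unless noted. Energies and structures are those of OrbMol v2, which is a neural network potential. For this step the calculation returns a barrier of 36.8 kcal/mol. The blind forecast of 29.0 kcal/mol for the barrier lies 7.8 kcal/mol under the calculated value. The path started from one initial conformer.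

Next comes the geometry of the transition state. The charges and the Wiberg bond orders are from GFN2-xTB. Two lengths give the scale, C5-Br3 at 1.96 Å in the path's first minimum and N8-C5 at 1.50 Å at the path's product end. The two changing bonds carry a bond order of 0.37 for N8-C5 at the saddle and a bond order of 0.42 for C5-Br3. Between the two molecules, the substrate has given up charge at the transition state, and the fluorobenzyl bromide has taken up charge at the saddle point.

Now the lengths themselves, with the new bond at N8-C5 at 1.93 Å in the transition state. The guess of 2.02 Å for N8-C5 is 0.09 Å longer than the calculated value. The other changing bond shows C5-Br3 of length 2.60 Å in the transition state. The forecast of 2.52 Å for C5-Br3 is 0.08 Å shorter than the calculated value. The potential was fitted to ωB97M-V in def2-TZVPD.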